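The question is which bonds have to be made and broken in the step `N#CC/[CH:2]=[S+:3]/[O-:6].COC(=O)[C:1]#[C:7]C(F)(F)F>>COC(=O)[C:1]1=[C:7](C(F)(F)F)[O:6][S:3][C@@H:2]1CC#N`, and what stands at each reacting atom. Two bonds have to be made and none has to be broken outright: C2-C1 forms, O6-C7 forms, C2-S3 drops to a single bond and C1-C7 drops to a double bond. As drawn, from left to right, this step is a 1,3-dipolar cycloaddition of a sulfine (a thiocarbonyl oxide) to an alkyne. This sulfine has two forms, and this step starts from the one with the larger group on carbon across from the oxygen; its barrier and reaction energy count from that form alone. The sulfine is a chain of three atoms, C2, S3 and O6, with a double bond from C2 to S3, a single bond from S3 to O6, a formal positive charge on S3 and a formal negative charge on O6. C2 carries one hydrogen and a cyanomethyl group, bonded through its methylene end. The alkyne contributes C1 and C7: C1 carries a methyl ester group through the ester carbonyl carbon, and C7 carries a trifluoromethyl group. The ends of the chain attach in one sense as drawn: C2 to the ester-bearing carbon, O6 to the carbon with the trifluoromethyl group. The product is a neutral five-membered ring of C1, C7, O6, S3 and C2, in which both formal charges are gone and S3 has two single bonds, one to C2 and one to O6. C2 is now a stereocentre, drawn with one configuration. Barriers are told in electronic energy, at B3LYP-D3(BJ)/def2-SVP; the geometries are those optimised in the gas phase, and a solvent model enters by single-point energies on them; each barrier stands above the separated molecules. For this step a barrier of 2.2 kcal/mol in the gas phase stands beside one of 3.9 kcal/mol in a conductor-like polarizable continuum model of toluene, a shift of +1.7 kcal/mol with the change of medium. With 695 steps of this class counted, the shift of the barrier has +1.7 kcal/mol as its median and +0.9 kcal/mol to +2.3 kcal/mol as the span of eight in ten; this step, itself counted, lies within that span. With a further step of the class in view, to get the barrier in the conductor-like model of toluene, add 1.7 kcal/mol to the one in the gas phase; the margin that goes with the estimate is 0.8 kcal/mol, the span's greatest distance from the median; the margin is on the shift alone, not on how true the continuum model is. Put to this step, the rule gives 2.2 kcal/mol plus 1.7 kcal/mol, or 3.9 kcal/mol: to the tenth the barrier computed in the conductor-like model of toluene; the barrier in the gas phase, left as it is, lies 1.7 kcal/mol from the value computed in the conductor-like model of toluene. A basis as small as def2-SVP describes oxidised sulfur poorly. This step's gas-phase barrier is better taken from ωB97M-V/def2-TZVP, which on the same geometries gives 13.1 kcal/mol.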